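Seeing `[CH:2]#[N+:1][O-:6].O=C1C=C(F)C(=O)[CH:3]=[CH:5]1>>O=C1C=C(F)C(=O)[C@@H:3]2[O:6][N:1]=[CH:2][C@H:5]12`, the forecaster judged the ring to be a strongly electron-poor partner for the small molecule on the left. It reasoned that the carbonyl groups flanking the ring double bond would deplete that bond.

What the drawing itself gives: on the left stands a chain of three heavy atoms, with C2 triple-bonded to N1, a formal plus charge on N1 and a formal minus charge on O6. On the right stands a six-membered ring with two carbonyl groups, a fluorine on one ring carbon and a double bond between C3 and C5. C3 is joined to one carbonyl carbon and C5 to the other. The fluorine sits on the ring carbon next to the carbonyl carbon that carries C3. Two bonds form, C2-C5 and O6-C3. C5-C3 drops to a single bond, and C2-N1 goes from triple as drawn to double as drawn. The product holds a ring of five atoms, C2, C5, C3, O6 and N1, fused to the six-membered ring at C3 and C5.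

The step drawn here, read from left to right, is a 1,3-dipolar cycloaddition of a nitrile oxide to an alkene.

Partner A is `[CH:2]#[N+:1][O-:6]`, which bears N1, C2 and O6, and partner B is `O=C1[CH:5]=[CH:3]C(=O)C(F)=C1`, which bears C3 and C5.

Back to the forecast. The forecaster reasoned that partner A would react through its occupied orbital. That orbital was mistakenly thought to carry its larger coefficient on C2, so C2 was taken for the nucleophilic end, which in a nitrile oxide is the oxygen. The forecaster expected the carbon-carbon bond to be clearly shorter than the carbon-oxygen bond at the saddle point. With so activated a ring and a well-matched electron demand, the barrier above the complex should be low. It reasoned that two pi bonds would be traded for two sigma bonds, and it expected a strongly exothermic step. The forecaster concluded that a low barrier and a large release of energy would make the transition state early. The forecaster pictured the forming bonds still long at that point.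

Now the calculation. The path runs in one stage.

Start with the carbon-carbon contact. The optimised saddle point has C2-C5 at 2.12 Å at the transition state. The forecast of 2.15 Å for C2-C5 is 0.03 Å longer than the calculated value and counts as a hit.

On the carbon-oxygen side the same structure shows O6-C3 at 2.35 Å. The forecast of 2.35 Å for O6-C3 is exactly the calculated value and counts as a hit.

For scale, the optimised product has C2-C5 at 1.52 Å at the product end of the path and O6-C3 at 1.46 Å.

How far have the bonds come? By bond order is meant the Wiberg bond order in the IAO basis, by charge the IAO charge, at B3LYP-D3(BJ)/def2-SVP. The saddle point carries C2-C5 with a bond order of 0.34 at the transition state and O6-C3 with a bond order of 0.21. In the same structure the calculation also has C2-N1 with a bond order of 2.13, C5-C3 with a bond order of 1.52 and N1-O6 with a bond order of 1.45. C2-C5 has made 34% of its change in bond order, and O6-C3 has made 23% of its change in bond order. The two forming bonds have made 29% of their change in bond order on average. Along the path O6-C3 lags behind C2-C5. As to the look of the saddle point, the blind forecast that the transition state would be early holds: this is an early transition state.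

Now the energies. Here the level is ωB97M-V/def2-TZVP//B3LYP-D3(BJ)/def2-SVP in the gas phase, energies are told in enthalpy and a barrier is measured from the complex of the two partners, save where something else is named.

What do the frontier orbitals look like? Partner A brings the HOMO of partner A at -7.5 eV at B3LYP-D3(BJ)/def2-SVP and the LUMO of partner A at 0.3 eV at B3LYP-D3(BJ)/def2-SVP. Partner B brings the HOMO of partner B at -7.8 eV at B3LYP-D3(BJ)/def2-SVP and the LUMO of partner B at -3.9 eV at B3LYP-D3(BJ)/def2-SVP. Which pairing has the narrower gap? The gap from the HOMO of partner B to the LUMO of partner A at B3LYP-D3(BJ)/def2-SVP, 8.1 eV, is larger than the gap from the HOMO of partner A to the LUMO of partner B at B3LYP-D3(BJ)/def2-SVP, 3.6 eV.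

Where does the charge go? Partner A has given up 0.06 e of charge at the transition state, and partner B has taken up 0.06 e of charge at the transition state. Atom by atom, partner A opens the path with C2 with a charge of -0.17 e at the reactant end of the path and O6 with a charge of -0.35 e. At the saddle point the calculation has C2 with a charge of -0.11 e at the transition state and O6 with a charge of -0.27 e. Partner B opens the path with C5 with a charge of -0.16 e at the reactant end of the path and C3 with a charge of -0.15 e. At the saddle point its atoms carry C5 with a charge of -0.18 e at the transition state and C3 with a charge of -0.15 e.

What does it cost to bend the partners into the saddle geometry? The electronic distortion energy of partner A at B3LYP-D3(BJ)/def2-SVP in the gas phase, 18.0 kcal/mol, is larger than that of partner B, 4.7 kcal/mol. The same geometry carries an electronic interaction energy of -16.2 kcal/mol between the two distorted partners at the transition state at B3LYP-D3(BJ)/def2-SVP in the gas phase.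

Across the whole step the calculation gives a -33.5 kcal/mol reaction energy between the minima at the two ends of the path, in enthalpy at ωB97M-V/def2-TZVP//B3LYP-D3(BJ)/def2-SVP in the gas phase.

Last, the climb itself: with the saddle point and the minima on both sides kept as optimised at B3LYP-D3(BJ)/def2-SVP, the barrier in enthalpy above the complex of the two partners in the gas phase comes to 12.5 kcal/mol at B3LYP-D3(BJ)/def2-SVP, 10.7 kcal/mol at B3LYP-D3(BJ)/6-31G(d), 17.2 kcal/mol at M06-2X/6-311+G(d,p), 11.3 kcal/mol at PBE0-D3(BJ)/def2-SVP and 15.6 kcal/mol at ωB97M-V/def2-TZVP. The blind forecast of 10.0 kcal/mol for the barrier in enthalpy above the complex of the two partners at ωB97M-V/def2-TZVP//B3LYP-D3(BJ)/def2-SVP in the gas phase lies 5.6 kcal/mol under the calculated value.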